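Which bonds change in the step `COC(C[CH2:1][C:3](=O)[CH:9]=[N+:7]=[N-:5])OC>>COC(C[CH2:1][CH:9]=[C:3]=O)OC.[N:7]#[N:5]`, and what barrier does the calculation give for it? In the reactant, C3 is a ketone carbon that bears the carbonyl oxygen and stands between two carbons, the methylene C1 and C9. C9 carries one hydrogen and the diazo group, with N7 bonded to it and bearing the positive formal charge, and N5 at the end bearing the negative one. C1 is joined to a further methylene group, and that one to the carbon of the dimethyl acetal, which bears two methoxy groups. As drawn, from left to right, this step is a Wolff rearrangement. The C1-C3 bond breaks and the new C1-C9 bond forms, which moves the chain from the carbonyl carbon onto the diazo carbon. The C9-N7 bond breaks, N7-N5 rises to a triple bond, and dinitrogen, `N#N`, leaves. C3-C9 rises to a double bond. The product `COC(C[CH2:1][CH:9]=[C:3]=O)OC` is a ketene, in which C9 bears hydrogen and C1 and C3 bears the oxygen.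
The geometries come from B3LYP-D3(BJ)/def2-SVP; the barriers, electronic energies in the gas phase, count from the reactant at its lowest located minimum. From B3LYP-D3(BJ)/def2-SVP to B3LYP-D3(BJ)/def2-TZVP this step's barrier goes from 43.2 kcal/mol to 38.2 kcal/mol: by -5.0 kcal/mol. Among the 107 steps of its class computed alike the median move is -5.7 kcal/mol; between -6.2 kcal/mol and -4.9 kcal/mol lie eight of ten: this step lies inside that span. For a next step computed alike expect the barrier at B3LYP-D3(BJ)/def2-TZVP within 0.8 kcal/mol of its barrier at B3LYP-D3(BJ)/def2-SVP plus the class's median: of the steps counted, eight of ten or more bear that out. Taken as it is, this step's barrier at B3LYP-D3(BJ)/def2-SVP misses the one at B3LYP-D3(BJ)/def2-TZVP by 5.0 kcal/mol; once the median is added the distance is 0.7 kcal/mol (the sum: 37.5 kcal/mol): within the allowance. This step is itself among the 107 steps counted.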